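The nitrone `CC[N+:1](=[CH2:8])[O-:5]` carries an ethyl group on N1, while its carbon end C8 is a plain methylene and O5 holds the negative formal charge. The alkyne `COC(=O)OC[C:3]#[CH:7]` has one hydrogen on its end carbon C7. Its inner carbon C3 bears a methylene group, which leads through oxygen to the methyl carbonate.

The step as drawn is `CC[N+:1](=[CH2:8])[O-:5].COC(=O)OC[C:3]#[CH:7]>>CC[N:1]1[CH2:8][CH:7]=[C:3](COC(=O)OC)[O:5]1`.

As drawn, from left to right, this step is a 1,3-dipolar cycloaddition of a nitrone to an alkyne.

Two bonds form, C8-C7 and O5-C3, and they close a ring of five atoms: N1, C8, C7, C3 and O5. C8-N1 drops to a single bond, and C3-C7 drops from a triple to a double bond.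

The forecaster judged that the carbonate group would have only a small influence on the triple bond, with one saturated carbon between them. It expected that mild pull to help the nitrone slightly. It also expected an alkyne to react slightly slower than an alkene, because the linear alkyne would need more distortion. For the energy released, the forecaster reasoned that two pi bonds would be traded for two new single bonds. It thought the enol ether in the ring would add some stabilisation. It expected the weak nitrogen-oxygen ring and the lost stabilisation of the nitrone to cut into this gain.

Now for the height of the climb. From here on, energies are given in electronic energy at ωB97M-V/def2-TZVP//B3LYP-D3(BJ)/def2-SVP in the gas phase and a barrier is counted from the separated molecules, unless something else is named. For this step the calculation has a barrier of 9.6 kcal/mol at ωB97M-V/def2-TZVP//B3LYP-D3(BJ)/def2-SVP in the gas phase, in electronic energy, above the separated molecules. The blind forecast of 17.0 kcal/mol for the barrier in electronic energy above the separated molecules at ωB97M-V/def2-TZVP//B3LYP-D3(BJ)/def2-SVP in the gas phase turned out 7.4 kcal/mol too high.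

Zero-point energy is the vibrational energy that a molecule keeps even at absolute zero. That term brings a barrier of 10.9 kcal/mol at ωB97M-V/def2-TZVP//B3LYP-D3(BJ)/def2-SVP in the gas phase, in electronic energy with zero-point energy, above the separated molecules. Enthalpy comes next, with a barrier of 10.3 kcal/mol at ωB97M-V/def2-TZVP//B3LYP-D3(BJ)/def2-SVP in the gas phase, in enthalpy, above the separated molecules. Free energy shows a barrier of 23.9 kcal/mol at ωB97M-V/def2-TZVP//B3LYP-D3(BJ)/def2-SVP in the gas phase, in free energy (harmonic, 1 atm), above the separated molecules. The treatment of the low modes leads to a barrier of 24.5 kcal/mol at ωB97M-V/def2-TZVP//B3LYP-D3(BJ)/def2-SVP in the gas phase, in free energy (low modes after Grimme, 1 atm), above the separated molecules. The change of standard state yields a barrier of 22.0 kcal/mol at ωB97M-V/def2-TZVP//B3LYP-D3(BJ)/def2-SVP in the gas phase, in free energy (harmonic, 1 M), above the separated molecules and a barrier of 22.6 kcal/mol at ωB97M-V/def2-TZVP//B3LYP-D3(BJ)/def2-SVP in the gas phase, in free energy (low modes after Grimme, 1 M), above the separated molecules.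

So far every count began at the separated molecules. The two partners also form a complex at the reactant end of the path, and that minimum is a second place to start. From there the climb comes out as a barrier of 16.1 kcal/mol at ωB97M-V/def2-TZVP//B3LYP-D3(BJ)/def2-SVP in the gas phase, in electronic energy, above the complex of the two partners. The free-energy count from the same place shows a barrier of 18.9 kcal/mol at ωB97M-V/def2-TZVP//B3LYP-D3(BJ)/def2-SVP in the gas phase, in free energy (harmonic, 1 atm), above the complex of the two partners. How far apart do the two zeros lie? Counted from the complex of the two partners the barrier in electronic energy at B3LYP-D3(BJ)/def2-SVP in the gas phase is 9.0 kcal/mol higher than counted from the separated molecules. One caution: in a basis of this size each partner borrows the other's basis functions once the two are close, which lowers the complex and the transition state by a few kcal/mol against the separated molecules (basis-set superposition).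

Now to where the step leads, the ring `CCN1CC=C(COC(=O)OC)O1`. The path ends with a reaction energy of -46.2 kcal/mol at ωB97M-V/def2-TZVP//B3LYP-D3(BJ)/def2-SVP in the gas phase, in electronic energy, between the minima at the two ends of the path. Next comes a reaction energy of -44.1 kcal/mol at B3LYP-D3(BJ)/def2-SVP in the gas phase, in electronic energy, between the minima at the two ends of the path. The calculation also has a reaction energy of -52.7 kcal/mol at ωB97M-V/def2-TZVP//B3LYP-D3(BJ)/def2-SVP in the gas phase, in electronic energy, between the separate, relaxed molecules of the two sides. On the energy of the whole reaction, the blind forecast of -50.0 kcal/mol for the reaction energy in electronic energy between the separate, relaxed molecules of the two sides at ωB97M-V/def2-TZVP//B3LYP-D3(BJ)/def2-SVP in the gas phase turned out 2.7 kcal/mol too high.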